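Seeing `[CH2:5]=[CH:4][NH:6]N` drawn beside `N[N@@H+:6]1[CH-:4][CH2:5]1`, the forecaster thought at once of a nitrogen lone pair reaching across to the end carbon of its own alkene. The forecaster reasoned that the electrons pushed out of the double bond would have nowhere to go but onto C4. It reasoned that the product would carry a plus on N6 and a minus on C4 with no solvent around to ease either charge. The forecaster argued that the lone pair on N6 should already be tied up with the very double bond it has to attack. It thought the neighbouring amino group would pull on N6 as well. The forecaster judged that the alkene should offer no group able to make the growing carbanion tolerable. It expected the small ring and the lost conjugation to cost further energy, and it expected the product to lie high above the neutral starting material. From such a climb the forecaster inferred that the transition state should look like the product. It pictured the nitrogen as already pyramidal and expected the new bond to be only a little longer than in the finished ring. The forecaster concluded that the barrier should lie beyond what ordinary heating can supply.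

As drawn, the labelled reaction is `N[NH:6][CH:4]=[CH2:5]>>N[N@H+:6]1[CH2:5][CH-:4]1`. N6-C5 forms and nothing breaks. The product ring has three members, N6, C5 and C4, and the reacting atoms at the saddle point make up a ring of three atoms too. As for the course of the path, the path runs in one stage.

The geometry comes before any energy. The optimised saddle point has N6-C5 measuring 1.78 Å at the transition state, and the finished ring has N6-C5 measuring 1.48 Å at the product end of the path. On that distance, the blind forecast of 1.70 Å for N6-C5 at the transition state came out 0.08 Å too short, which counts as a hit.

A word on terms: by bond order is meant the Wiberg bond order in the IAO basis, by charge the IAO charge, at B3LYP-D3(BJ)/def2-SVP. The saddle point shows a bond order of 0.62 for N6-C5 at the transition state and a bond order of 1.29 for C4-C5. N6-C5 has covered 63% of the way to its product bond order. The charges on the two atoms that join can be followed as well. The calculation puts -0.24 e on N6 at the reactant end of the path and -0.40 e on C5. At the top of the path it finds -0.10 e on N6 at the transition state and -0.13 e on C5. Where the saddle point sits along the path: the blind forecast that the transition state would be late holds: this is a late transition state.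

Now the energies, and what follows is electronic energy at ωB97M-V/def2-TZVP on geometries from B3LYP-D3(BJ)/def2-SVP in the gas phase wherever nothing else is named, with each barrier counted from the minimum at the reactant end of the path. The ring closure comes with a reaction energy of 60.5 kcal/mol in electronic energy between the minima at the two ends of the path at ωB97M-V/def2-TZVP//B3LYP-D3(BJ)/def2-SVP in the gas phase. Getting over the top takes a barrier of 76.8 kcal/mol in electronic energy above the minimum at the reactant end of the path at ωB97M-V/def2-TZVP//B3LYP-D3(BJ)/def2-SVP in the gas phase. The blind forecast of 52.0 kcal/mol for the barrier in electronic energy above the minimum at the reactant end of the path at ωB97M-V/def2-TZVP//B3LYP-D3(BJ)/def2-SVP in the gas phase came out 24.8 kcal/mol too low.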